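`C[S@:1](=O)[O:4][CH2:5][C:8](c1ccncc1)=[CH2:2]`

The bonds to account for are C2-S1, which forms, and C5-O4, which breaks, in `C[S@:1](=O)[O:4][CH2:5][C:8](c1ccncc1)=[CH2:2]>>C[S@@:1](=O)([CH2:2][C:8](c1ccncc1)=[CH2:5])=[O:4]`. S1 keeps its methyl group and its oxo oxygen on both sides of the arrow. C8 keeps the pyridine ring. On the left the three-carbon unit hangs on O4 through C5, and on the right it hangs on S1 through C2. C2-C8 drops to a single bond, C8-C5 rises to a double bond, and O4-S1 gains double-bond character. At the transition state the reacting atoms form a ring of five atoms. The step drawn here, read from left to right, is a [2,3] rearrangement of an allyl sulfinate to an allyl sulfone.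

What height belongs to this saddle point? Read every energy as electronic energy at ωB97M-V/def2-TZVP on geometries from B3LYP-D3(BJ)/def2-SVP in the gas phase unless the sentence names something else, and every barrier as measured from the reactant at its lowest located minimum. On that convention, the calculation places the step at a 36.9 kcal/mol barrier above the reactant at its lowest located minimum, in electronic energy at ωB97M-V/def2-TZVP//B3LYP-D3(BJ)/def2-SVP in the gas phase.

What becomes of that number when the kind of energy changes? The first term to include is the zero-point energy. With it, the step shows a 35.6 kcal/mol barrier above the reactant at its lowest located minimum, in electronic energy with zero-point energy at ωB97M-V/def2-TZVP//B3LYP-D3(BJ)/def2-SVP in the gas phase.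

Enthalpy is the next kind to consider. The enthalpy of activation is the difference in heat content between the transition state and the reactant, taken at constant pressure, with vibrational and thermal terms included. For this saddle point the calculation arrives at a 35.3 kcal/mol barrier above the reactant at its lowest located minimum, in enthalpy at ωB97M-V/def2-TZVP//B3LYP-D3(BJ)/def2-SVP in the gas phase.

Free energy comes next, with every mode treated as harmonic. The step then has a 36.6 kcal/mol barrier above the reactant at its lowest located minimum, in free energy (harmonic, 1 atm) at ωB97M-V/def2-TZVP//B3LYP-D3(BJ)/def2-SVP in the gas phase.

Does the handling of the low modes matter for this number? With those modes treated separately, the step has a 36.2 kcal/mol barrier above the reactant at its lowest located minimum, in free energy (low modes after Grimme, 1 atm) at ωB97M-V/def2-TZVP//B3LYP-D3(BJ)/def2-SVP in the gas phase.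

The standard state is the last choice of this kind. The harmonic treatment now gives a 36.6 kcal/mol barrier above the reactant at its lowest located minimum, in free energy (harmonic, 1 M) at ωB97M-V/def2-TZVP//B3LYP-D3(BJ)/def2-SVP in the gas phase. The separate treatment of the low modes gives a 36.2 kcal/mol barrier above the reactant at its lowest located minimum, in free energy (low modes after Grimme, 1 M) at ωB97M-V/def2-TZVP//B3LYP-D3(BJ)/def2-SVP in the gas phase.

What happens when the structures stay fixed and only the level of theory changes? The barrier in electronic energy above the reactant at its lowest located minimum in the gas phase, always with the saddle point and the minima on both sides as optimised at B3LYP-D3(BJ)/def2-SVP, comes to 36.4 kcal/mol at B3LYP-D3(BJ)/def2-SVP, 43.3 kcal/mol at M06-2X/6-31G(d), 39.6 kcal/mol at ωB97X-D/6-311+G(d,p), 35.7 kcal/mol at ωB97X-D/def2-TZVP and 36.9 kcal/mol at ωB97M-V/def2-TZVP.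

How does each of these stand against the level that produced the geometries? Taking that level as the reference, in electronic energy in the gas phase, the change from B3LYP-D3(BJ)/def2-SVP to M06-2X/6-31G(d)//B3LYP-D3(BJ)/def2-SVP raises the barrier, counted from the reactant at its lowest located minimum, by 6.9 kcal/mol. With the same reference, in electronic energy in the gas phase, the change from B3LYP-D3(BJ)/def2-SVP to ωB97X-D/6-311+G(d,p)//B3LYP-D3(BJ)/def2-SVP raises the barrier, counted from the reactant at its lowest located minimum, by 3.2 kcal/mol. The last comparison concerns the remaining pairing: in electronic energy in the gas phase, the change from B3LYP-D3(BJ)/def2-SVP to ωB97X-D/def2-TZVP//B3LYP-D3(BJ)/def2-SVP moves the barrier, counted from the reactant at its lowest located minimum, by 0.7 kcal/mol, which counts as about the same.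

Where does the step lead, once the sulfone stands at the end of the path?

The step shows a reaction energy between the minima at the two ends of the path, in electronic energy at B3LYP-D3(BJ)/def2-SVP in the gas phase that comes to 2.9 kcal/mol.

The path ends with a reaction energy between the minima at the two ends of the path, in electronic energy at ωB97M-V/def2-TZVP//B3LYP-D3(BJ)/def2-SVP in the gas phase that comes to -11.6 kcal/mol.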